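A: Start with the drawing: `CO[C:3](=O)[C@@:8]1(C)[CH:4]=[CH:5][CH:9]=[C:1]1OC(C)C>>CO[C:3](=O)[C@@H:4]1[C:8](C)=[C:1](OC(C)C)[CH:9]=[CH:5]1`. C8 is a ring carbon of a five-membered ring, and it carries a methyl group and the ester group, joined through the carbonyl carbon C3. Its neighbour C1 carries the isopropoxy group. Its other neighbour, C4, carries one hydrogen.

B: Which bonds change as drawn?

A: C3-C4 forms and C3-C8 breaks. C8-C1 rises to a double bond, and so does C5-C9, while C4-C5 and C9-C1 each drop to a single bond.

A: As drawn, from left to right, this step is a [1,5]-sigmatropic shift of an acyl group around a cyclopentadiene ring.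

B: What would one expect for the climb, going by the structures alone?

A: The forecaster reasoned that the isopropoxy group on C1 would push electron density along the diene toward C4. That end should then attract the carbonyl carbon C3. The forecaster concluded that this push would ease the shift.

B: And the product?

A: The forecaster expected the product to lie below the reactant. It reasoned that the tetrasubstituted double bond between C8 and C1 would favour the product. Losing the quaternary centre at C8 should help as well.

B: Then let us have energies, and a convention for them.

A: Energies are given in electronic energy at ωB97M-V/def2-TZVP//B3LYP-D3(BJ)/def2-SVP in the gas phase, unless something else is named, and a barrier is counted from the reactant at its lowest located minimum. The calculation has a 32.4 kcal/mol barrier in electronic energy above the reactant at its lowest located minimum at ωB97M-V/def2-TZVP//B3LYP-D3(BJ)/def2-SVP in the gas phase. The blind forecast of 27.0 kcal/mol for the barrier in electronic energy above the reactant at its lowest located minimum at ωB97M-V/def2-TZVP//B3LYP-D3(BJ)/def2-SVP in the gas phase was 5.4 kcal/mol too low.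

B: Take that bare electronic energy as the start. What comes with zero-point energy?

A: The saddle point then stands at a 31.1 kcal/mol barrier in electronic energy with zero-point energy above the reactant at its lowest located minimum at ωB97M-V/def2-TZVP//B3LYP-D3(BJ)/def2-SVP in the gas phase.

B: Enthalpy?

A: That step of the ladder gives a 30.9 kcal/mol barrier in enthalpy above the reactant at its lowest located minimum at ωB97M-V/def2-TZVP//B3LYP-D3(BJ)/def2-SVP in the gas phase.

B: And free energy?

A: The free energy of activation is the gap in free energy between the saddle point and the reactant, the quantity on which a rate constant depends. Here the calculation holds a 31.7 kcal/mol barrier in free energy (harmonic, 1 atm) above the reactant at its lowest located minimum at ωB97M-V/def2-TZVP//B3LYP-D3(BJ)/def2-SVP in the gas phase.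

B: The low modes?

A: Their treatment gives a 31.3 kcal/mol barrier in free energy (low modes after Grimme, 1 atm) above the reactant at its lowest located minimum at ωB97M-V/def2-TZVP//B3LYP-D3(BJ)/def2-SVP in the gas phase.

B: The standard state?

A: With that choice we have a 31.7 kcal/mol barrier in free energy (harmonic, 1 M) above the reactant at its lowest located minimum at ωB97M-V/def2-TZVP//B3LYP-D3(BJ)/def2-SVP in the gas phase and a 31.3 kcal/mol barrier in free energy (low modes after Grimme, 1 M) above the reactant at its lowest located minimum at ωB97M-V/def2-TZVP//B3LYP-D3(BJ)/def2-SVP in the gas phase.

B: Now keep the geometries and change the method.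

A: With the saddle point and the minima on both sides kept as optimised at B3LYP-D3(BJ)/def2-SVP, the barrier in electronic energy above the reactant at its lowest located minimum in the gas phase comes to 29.6 kcal/mol at B3LYP-D3(BJ)/def2-SVP, 29.4 kcal/mol at B3LYP-D3(BJ)/6-31G(d), 27.2 kcal/mol at PBE0-D3(BJ)/def2-SVP, 30.5 kcal/mol at ωB97X-D/def2-SVP and 32.4 kcal/mol at ωB97M-V/def2-TZVP.

B: How does each compare with the level of the geometry?

A: In turn, going from B3LYP-D3(BJ)/def2-SVP to B3LYP-D3(BJ)/6-31G(d)//B3LYP-D3(BJ)/def2-SVP, in electronic energy in the gas phase, moves the barrier, counted from the reactant at its lowest located minimum, by 0.2 kcal/mol, which counts as about the same. Then going from B3LYP-D3(BJ)/def2-SVP to PBE0-D3(BJ)/def2-SVP//B3LYP-D3(BJ)/def2-SVP, in electronic energy in the gas phase, lowers the barrier, counted from the reactant at its lowest located minimum, by 2.4 kcal/mol. And going from B3LYP-D3(BJ)/def2-SVP to ωB97X-D/def2-SVP//B3LYP-D3(BJ)/def2-SVP, in electronic energy in the gas phase, moves the barrier, counted from the reactant at its lowest located minimum, by 0.9 kcal/mol, which counts as about the same.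

B: Where does the step lead?

A: The path closes with a reaction energy of 0.7 kcal/mol in electronic energy between the minima at the two ends of the path at ωB97M-V/def2-TZVP//B3LYP-D3(BJ)/def2-SVP in the gas phase. The geometry's own method has a reaction energy of 0.6 kcal/mol in electronic energy between the minima at the two ends of the path at B3LYP-D3(BJ)/def2-SVP in the gas phase. The calculation also yields a reaction energy of -0.2 kcal/mol in electronic energy between the separate, relaxed molecules of the two sides at ωB97M-V/def2-TZVP//B3LYP-D3(BJ)/def2-SVP in the gas phase. The blind forecast of -5.0 kcal/mol for the reaction energy in electronic energy between the separate, relaxed molecules of the two sides at ωB97M-V/def2-TZVP//B3LYP-D3(BJ)/def2-SVP in the gas phase was 4.8 kcal/mol too low.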